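`C[CH:1]=[N+:3]=[N-:4].C[C:8]1=[CH:6]C(=O)OC1=O`

Two bonds have to be made here: C1-C6 forms and N4-C8 forms. No bond has to be cut outright. The partners are `C[CH:1]=[N+:3]=[N-:4]`, a chain of carbon and two nitrogens with a methyl group on C1, and `C[C:8]1=[CH:6]C(=O)OC1=O`, a cyclic anhydride whose ring holds the C6-C8 double bond, with a methyl group on C8 and a hydrogen on C6. The product is `C[C@H:1]1[N:3]=[N:4][C@@:8]2(C)C(=O)OC(=O)[C@@H:6]12`.

Reading the drawings, C1 joins C6 and N4 joins C8, so a new ring closes through C1, N3, N4, C8 and C6, fused to the anhydride ring along C6-C8. C1-N3 drops to a single bond. C6-C8 drops to a single bond. N3 and N4 are still drawn with a double bond between them in the product, now as uncharged atoms. At the transition state the reacting atoms form a ring of five.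

That leaves the questions a drawing cannot settle. Does the ring close in one go, or is there a stop on the way? Where on the path does the transition state lie? How high is the barrier? And how do the two new bonds stand at each point along the way?

Two conventions are needed to follow the path. For the energies, unless something else is named, an energy here is an electronic energy at B3LYP-D3(BJ)/def2-SVP in the gas phase, and a barrier is counted from the complex of the two partners. For the bonds, the bond orders are of Wiberg's kind, in the IAO basis.

On the question of a stop on the way, the path runs in one stage.

Now walk along from the reactant end and watch the two gaps that have to close, the one between the carbons and the one between nitrogen and the methyl-bearing carbon. On the climb, 23% into the stretch of the path in which the bonds change, the electronic energy at B3LYP-D3(BJ)/def2-SVP in the gas phase stands at 8.8 kcal/mol above the complex of the two partners; C1-C6 is 2.42 Å long (bond order 0.17), N4-C8 is 2.46 Å long (0.13).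

Next to look for is the top of the hill. According to the calculation, the transition state comes at 41% of the stretch of the path in which the bonds change, and judged by how far the bond changes have come, the transition state is early. The height of that top comes out as an 11.7 kcal/mol barrier in electronic energy above the complex of the two partners at B3LYP-D3(BJ)/def2-SVP in the gas phase. A single-point check on the same geometries gives a 13.1 kcal/mol barrier in electronic energy above the complex of the two partners at ωB97M-V/def2-TZVP//B3LYP-D3(BJ)/def2-SVP in the gas phase.

How do the two new bonds pace themselves? For the carbon-carbon link, C1-C6 reaches half of its change at 48% of the stretch of the path in which the bonds change. For the nitrogen-carbon link, N4-C8 reaches half of its change at 60% of that stretch.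

What remains is the product end, where the thing to inspect is how the two ring-closing bonds stand as the five-membered ring settles onto the anhydride. There, 97% into the stretch of the path in which the bonds change, the electronic energy at B3LYP-D3(BJ)/def2-SVP in the gas phase stands at 16.8 kcal/mol below the complex of the two partners; C1-C6 is 1.58 Å long (bond order 0.93), N4-C8 is 1.67 Å long (0.82).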